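`[CH2:3]=[S+:5][O-:2].FC(F)(F)c1ccc([C:6]#[CH:9])cc1`

Let us begin with what is drawn on the board. The molecule `[CH2:3]=[S+:5][O-:2]` has C3 at one end, S5 in the middle and O2 at the other end. It meets a terminal alkyne, with C6 carrying the group and C9 carrying a hydrogen. C3-C6 forms and O2-C9 forms, so a five-membered ring closes with S5 in it. The one change sits right on C6, an atom that gains a bond: we have `[CH:9]#[C:6]c1ccc(C(F)(F)F)cc1`, with a 4-(trifluoromethyl)phenyl group there, and `C#CC(F)(F)F`, with a trifluoromethyl group there.

What would the structures lead one to expect? The forecaster reasoned that the dipole would donate into the empty orbital of the alkyne. It reasoned that a more electron-poor alkyne should react more easily. The pull of the para trifluoromethyl group should be diluted on its way through the ring to C6. A trifluoromethyl group directly on C6 should pull that orbital down much further and should be compact beside the forming C3-C6 bond. The forecaster expected the trifluoromethyl member to have the lower barrier, and it guessed a size for the gap.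

First the convention: barriers are counted from the separated molecules; unless something else is named they are given in electronic energy, in the gas phase, at ωB97M-V/def2-TZVP//B3LYP-D3(BJ)/def2-SVP. For the direction of the effect in the calculation, the blind forecast that the trifluoromethyl member would have the lower barrier holds: the barrier in electronic energy above the separated molecules at ωB97M-V/def2-TZVP//B3LYP-D3(BJ)/def2-SVP in the gas phase for the trifluoromethyl member, 17.8 kcal/mol, is lower than that for the 4-(trifluoromethyl)phenyl member, 23.3 kcal/mol. The blind forecast of 2.0 kcal/mol for the gap by which the trifluoromethyl member would lie below the other, both barriers taken in electronic energy above the separated molecules at ωB97M-V/def2-TZVP//B3LYP-D3(BJ)/def2-SVP in the gas phase, came out 3.5 kcal/mol too small. Setting the two members side by side, the calculation finds that the barrier in electronic energy above the separated molecules at ωB97M-V/def2-TZVP//B3LYP-D3(BJ)/def2-SVP in the gas phase of the 4-(trifluoromethyl)phenyl member lies 5.5 kcal/mol above that of the trifluoromethyl member.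

Now we go to each transition state and take the bonds one at a time. Bond orders are Wiberg bond orders in the IAO basis, at B3LYP-D3(BJ)/def2-SVP. The group stands on C6. The next bond to ask about is C3-C6. Here C3-C6 at the transition state of the 4-(trifluoromethyl)phenyl member, 2.32 Å, is longer than that bond at the transition state of the trifluoromethyl member, 2.24 Å. We turn to C9, the terminal carbon, and there O2-C9 at the transition state of the trifluoromethyl member, 2.14 Å, is longer than that bond at the transition state of the 4-(trifluoromethyl)phenyl member, 2.02 Å. How far has each bond come? O2-C9 and C3-C6 are about equally far along at the transition state of the 4-(trifluoromethyl)phenyl member. The two members are about the same in the share of its change in bond order that C3-C6 has made and the share of its change in bond order that O2-C9 has made, all at the transition state. For the position of the saddle point along the path, the transition state is early in both members.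

Where does each step end? The reaction energy in electronic energy between the separate, relaxed molecules of the two sides at ωB97M-V/def2-TZVP//B3LYP-D3(BJ)/def2-SVP in the gas phase for the trifluoromethyl member, -60.1 kcal/mol, is lower than that for the 4-(trifluoromethyl)phenyl member, -51.8 kcal/mol. A second pair of barriers goes on the board: the barrier in electronic energy above the separated molecules at B3LYP-D3(BJ)/def2-SVP in the gas phase for the 4-(trifluoromethyl)phenyl member, 13.0 kcal/mol, is higher than that for the trifluoromethyl member, 7.9 kcal/mol.

Does the O2-C9 distance at the transition state go along with the barrier? In this pair the lower barrier in electronic energy above the separated molecules at ωB97M-V/def2-TZVP//B3LYP-D3(BJ)/def2-SVP in the gas phase goes with the longer O2-C9 distance at the transition state.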